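Looking at `C[C:6](=[S:7])[O:2][c:9]1ccc(-c2cccc(C#N)c2)cc1>>C[C:6]([S:7][c:9]1ccc(-c2cccc(C#N)c2)cc1)=[O:2]`, which bonds have to be made and which have to be broken?

C9-S7 has to be made and C9-O2 has to be broken. The step drawn here, read from left to right, is a 1,3 shift of an aryl group from oxygen to sulfur in O-aryl thiono compounds.

Start on the left. The reactant is a thiono ester of acetic acid, and its centre is C6. C6 has three neighbours: a methyl carbon, S7 through a double bond, and O2 through a single bond. S7 is a terminal atom with C6 as its one neighbour. O2 is the bridge between C6 and C9. C9 is a carbon of a benzene ring, bonded to O2 and to two ring carbons, and it bears no hydrogen. Each of the two ring carbons flanking C9 carries a hydrogen as drawn. The ring carbon para to C9 bears a second benzene ring through a single bond, and that second ring has a cyano group meta to the link between the rings.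

Now the right side. The product is a thioester and an isomer of the reactant. C6-O2 rises to a double bond, giving a carbonyl group at C6, and O2 becomes a terminal atom. C6-S7 drops to a single bond, and S7 becomes the bridge between C6 and C9. The aryl carbon C9 is now bonded to sulfur, and the sulfur atom links it to the carbonyl carbon.

Both levels are run on one set of geometries, from B3LYP-D3(BJ)/def2-SVP; electronic energies in the gas phase are used throughout; each reaction energy is taken between the reactant and the product, each at its lowest located minimum. This step's reaction energy reads -11.2 kcal/mol at B3LYP-D3(BJ)/def2-SVP and -13.5 kcal/mol at B3LYP-D3(BJ)/def2-TZVP; the shift is -2.3 kcal/mol. In this class, with 253 steps counted, the same change of level shifts the reaction energy by -2.4 kcal/mol in the median, by -2.9 kcal/mol to -2.2 kcal/mol in eight of ten; this step, one of those counted, lies inside that span. For a further step in this class, take 2.4 kcal/mol off its reaction energy at B3LYP-D3(BJ)/def2-SVP to estimate the one at B3LYP-D3(BJ)/def2-TZVP, give or take 0.5 kcal/mol, that span's farthest reach from its median; the margin is on the shift between the two levels alone, not on how accurate either level is. Applied to this step, the rule turns -11.2 kcal/mol into -13.6 kcal/mol (less 2.4 kcal/mol); the value computed at B3LYP-D3(BJ)/def2-TZVP is -13.5 kcal/mol; the difference, 0.1 kcal/mol, is inside the margin; taken over unchanged, the value at B3LYP-D3(BJ)/def2-SVP would lie 2.3 kcal/mol from the one at B3LYP-D3(BJ)/def2-TZVP.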